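`O=[C:8]=[CH:3]F.N#Cc1cccc([CH:9]=[O:1])c1>>N#Cc1cccc([C@H:9]2[C@@H:3](F)[C:8](=O)[O:1]2)c1`

`O=[C:8]=[CH:3]Cl.N#Cc1cccc([CH:9]=[O:1])c1>>N#Cc1cccc([C@@H:9]2[C@H:3](Cl)[C:8](=O)[O:1]2)c1`

One class holds both reactions shown: taken from left to right as drawn, either one is a [2+2] cycloaddition of a ketene with a carbonyl compound to a beta-lactone.

The fluoro member has a fluorine atom on C3 where the chloro member has a chlorine atom; that halogen is the one change between the two reactions. Left-hand side of each, two separate molecules. One is the ketene: C3 carries the halogen and a hydrogen and is double-bonded to C8, and C8 is double-bonded to its own oxygen. The other is a benzaldehyde with a cyano group in the meta position, its aldehyde carbon C9 double-bonded to O1. Right-hand side of each, one molecule: a four-membered ring of C3, C8, O1 and C9, with the aromatic ring on C9. Same bond changes in both reactions. New bonds: C3-C9 forms and C8-O1 forms. Gone: the double bonds. C3-C8 drops to a single bond, and C9-O1 drops to a single bond. Where the halogen sits: directly on C3 on both sides, so right on an atom whose bonds change. On the left C3 is the ketene's end carbon; on the right it is a ring carbon bonded to C8 and C9.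

For both members the reaction energy is taken between the separate, relaxed molecules of the two sides, right-hand side less left-hand side; a difference of 1.0 kcal/mol or less is too close to call; above that, the lower reaction energy is the more negative or less positive one; the reaction energies compared are electronic ones, from the single level B3LYP-D3(BJ)/def2-SVP; in the solvent model no structure is relaxed again: reactants and products stand as optimised in the gas phase.

The fluoro member has a reaction energy of -39.8 kcal/mol in the gas phase, the chloro member one of -33.3 kcal/mol; the fluoro member's reaction energy is the lower of the two, by 6.5 kcal/mol.

The reaction energies in a conductor-like polarizable continuum model of toluene are -40.2 kcal/mol (the fluoro member) and -33.7 kcal/mol (the chloro member); the fluoro member's reaction energy is the lower of the two, by 6.5 kcal/mol.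

Run the chloro member's reaction forwards and the fluoro member's backwards, on paper: the energy of that exchange is the chloro member's reaction energy less the fluoro member's.

On going from the gas phase to the conductor-like model of toluene the reaction energy of the fluoro member shifts by -0.4 kcal/mol, the one of the chloro member by -0.4 kcal/mol: the difference stays at +6.5 kcal/mol, the same to the tenth.

Within the class (461 counted pairs from 357 reactions), the median sizes are 0.2 kcal/mol for the shift of a reaction energy and 0.2 kcal/mol for the change of a difference; in eight pairs out of ten the change stays at 0.4 kcal/mol or less; 393 pairs can be ranked in the gas phase, and in the conductor-like model of toluene the ranking is unchanged in 387, reversed in none and lost, as too close, in 6; that count includes this pair.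

If the pair is a new one of this class, take the difference in the conductor-like model of toluene to be its value in the gas phase: within 0.4 kcal/mol of that value eight times out of ten; of the 393 ranked pairs the ranking survives in 387; in this class one reaction energy alone shifts no more than a difference changes: 0.2 kcal/mol against 0.2 kcal/mol in the median; the accuracy of the continuum model is not what these counts test.

The rule holds exactly here: the difference is the same to the tenth at both settings; the ranking is the same both times: the fluoro member lies lower in the gas phase and in the conductor-like model of toluene.

How often such an estimate holds was counted on some computed cases of the class; for further cases it may hold less often.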